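When someone quotes "the barrier" for this step, which number do they mean?

Let us start with the drawing, which is all we need at first: `O=[C:6]1[CH:3]=[C:1](Cl)[C@@H:5]1c1ccncc1>>O=[C:6]=[CH:3]/[C:1](Cl)=[CH:5]\c1ccncc1`. The reactant holds a ring of four carbons. C5 carries the pyridyl ring and one hydrogen, and it is bonded to C6, the carbonyl carbon. Next to C5 stands C1, which carries the chlorine, and C3, with its one hydrogen, links C1 to C6. Comparing the two sides, the bond C6-C5 breaks. In the same step, C6-C3 rises to a double bond, C1-C5 rises to a double bond, and C3-C1 drops to a single bond. The step drawn here, read from left to right, is an electrocyclic ring opening of a cyclobutenone to a vinylketene.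

Now, what would one expect from these structures alone? The forecaster reasoned that opening the ring would bring relief. It expected the new ketene to cost energy in return. It thought the pyridyl group would conjugate with the new diene in the open form. The chlorine was thought to neither help nor hurt much there. The forecaster concluded that the open form should lie somewhat above the reactant. For the climb, the forecaster pictured the pyridyl group on C5 rotating inward toward the ketene. It reasoned that this sense of rotation would cost energy. It expected the chlorine to ease the climb slightly through conjugation. The forecaster reasoned from these two effects to a barrier height.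

To your question, then: one saddle point can carry several correct numbers, so we must fix a convention first. Unless something else is named, an energy here is an electronic energy at ωB97M-V/def2-TZVP on geometries from B3LYP-D3(BJ)/def2-SVP in the gas phase, and a barrier is counted from the reactant at its lowest located minimum. On that footing, the step has a 26.1 kcal/mol barrier in electronic energy above the reactant at its lowest located minimum at ωB97M-V/def2-TZVP//B3LYP-D3(BJ)/def2-SVP in the gas phase. The blind forecast of 33.0 kcal/mol for the barrier in electronic energy above the reactant at its lowest located minimum at ωB97M-V/def2-TZVP//B3LYP-D3(BJ)/def2-SVP in the gas phase lies 6.9 kcal/mol over the calculated value.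

Now hold the structures still and change only the method. Keeping the structures of the saddle point and of the minima on both sides as B3LYP-D3(BJ)/def2-SVP gave them, the barrier in electronic energy above the reactant at its lowest located minimum in the gas phase is 21.9 kcal/mol at B3LYP-D3(BJ)/def2-SVP, 21.8 kcal/mol at B3LYP-D3(BJ)/6-31G(d), 25.2 kcal/mol at M06-2X/6-311+G(d,p), 25.0 kcal/mol at PBE0-D3(BJ)/def2-SVP and 26.1 kcal/mol at ωB97M-V/def2-TZVP. Each alternative can also be set against the method that made the geometries. To begin with, going from B3LYP-D3(BJ)/def2-SVP to B3LYP-D3(BJ)/6-31G(d)//B3LYP-D3(BJ)/def2-SVP, in electronic energy in the gas phase, moves the barrier, counted from the reactant at its lowest located minimum, by 0.1 kcal/mol, which counts as about the same. Next, going from B3LYP-D3(BJ)/def2-SVP to M06-2X/6-311+G(d,p)//B3LYP-D3(BJ)/def2-SVP, in electronic energy in the gas phase, raises the barrier, counted from the reactant at its lowest located minimum, by 3.3 kcal/mol. In the same way, going from B3LYP-D3(BJ)/def2-SVP to PBE0-D3(BJ)/def2-SVP//B3LYP-D3(BJ)/def2-SVP, in electronic energy in the gas phase, raises the barrier, counted from the reactant at its lowest located minimum, by 3.1 kcal/mol.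

The surroundings are the last thing varied. Going from the gas phase to a conductor-like polarizable continuum model of acetonitrile at B3LYP-D3(BJ)/def2-SVP, in electronic energy, raises the barrier, counted from the reactant at its lowest located minimum, by 1.1 kcal/mol. A second continuum treatment of that solvent comes next: going from the gas phase to the SMD (solvation model based on density) continuum model of acetonitrile at B3LYP-D3(BJ)/def2-SVP, in electronic energy, raises the barrier, counted from the reactant at its lowest located minimum, by 1.3 kcal/mol. A different solvent closes the series: going from the gas phase to a conductor-like polarizable continuum model of toluene at B3LYP-D3(BJ)/def2-SVP, in electronic energy, moves the barrier, counted from the reactant at its lowest located minimum, by 0.6 kcal/mol, which counts as about the same.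

Where does the step lead? The path ends with a reaction energy in electronic energy between the minima at the two ends of the path at ωB97M-V/def2-TZVP//B3LYP-D3(BJ)/def2-SVP in the gas phase that comes to -0.8 kcal/mol. Its two ends also have a reaction energy in electronic energy between the minima at the two ends of the path at B3LYP-D3(BJ)/def2-SVP in the gas phase that comes to -3.6 kcal/mol. The two sides, taken apart, have a reaction energy in electronic energy between the separate, relaxed molecules of the two sides at ωB97M-V/def2-TZVP//B3LYP-D3(BJ)/def2-SVP in the gas phase that comes to -2.5 kcal/mol. The blind forecast of 5.0 kcal/mol for the reaction energy in electronic energy between the separate, relaxed molecules of the two sides at ωB97M-V/def2-TZVP//B3LYP-D3(BJ)/def2-SVP in the gas phase lies 7.5 kcal/mol over the calculated value.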